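Halogen swap on a diene plus imine, notes for later. Bromo member as drawn: `Br[C:9]([CH:3]=[CH2:2])=[CH2:7].C/[N:8]=[CH:6]/C1OCCO1>>C[N:8]1[CH2:7][C:9](Br)=[CH:3][CH2:2][C@H:6]1C1OCCO1`. The fluoro member has the diene `F[C:9]([CH:3]=[CH2:2])=[CH2:7]` and the same imine `C/[N:8]=[CH:6]/C1OCCO1`. On the imine, N8 carries a methyl group and C6 carries a five-membered ring with two oxygens, the same in both members. On the diene, C2 and C7 are the two methylene ends. C3 holds one hydrogen and C9 holds the halogen. That halogen is the one change. C9 gets no new bond, but it stands next to C7, which does.

Bookkeeping from the drawing: two bonds form, C2-C6 and C7-N8, and C3-C9 gains double-bond character. C2-C3, C9-C7 and C6-N8 each drop to a single bond. The product `CN1CC(Br)=CC[C@H]1C1OCCO1` holds a six-membered ring with one nitrogen in it, and the halogen stays on its carbon.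

Next question: what the halogen does to the barrier. The forecaster reasoned that the diene would give electron density to the imine carbon. It reasoned that partial positive character would then spread over the diene fragment. The forecaster argued that the halogen would act there mainly through its inductive pull. Fluorine should pull harder and should destabilize that positive character more. Bromine should withdraw less and should soften the charge buildup. The forecaster concluded that the bromo member would have the lower barrier.

Unless the sentence names something else, read every energy as electronic energy at ωB97M-V/def2-TZVP on geometries from B3LYP-D3(BJ)/def2-SVP in the gas phase and every barrier as measured from the separated molecules. The blind forecast that the bromo member would have the lower barrier holds: the barrier in electronic energy above the separated molecules at ωB97M-V/def2-TZVP//B3LYP-D3(BJ)/def2-SVP in the gas phase for the fluoro member, 23.1 kcal/mol, is higher than that for the bromo member, 20.4 kcal/mol. On the size of the gap, the blind forecast of 1.5 kcal/mol for the gap by which the bromo member would lie below the other, both barriers taken in electronic energy above the separated molecules at ωB97M-V/def2-TZVP//B3LYP-D3(BJ)/def2-SVP in the gas phase, came out 1.2 kcal/mol too small, which counts as a hit. Member against member, the barrier in electronic energy above the separated molecules at ωB97M-V/def2-TZVP//B3LYP-D3(BJ)/def2-SVP in the gas phase of the fluoro member lies 2.7 kcal/mol above that of the bromo member.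

Now the two transition states, bond by bond. Charges are IAO charges and bond orders are Wiberg bond orders in the IAO basis, at B3LYP-D3(BJ)/def2-SVP. The halogen stands next to C7, and the bond to ask about is C7-N8. The two members are about the same in the C7-N8 distance, the charge on C2, the charge on C6 and the charge on N8, all at the transition state. C7 itself gets its own line: the charge on C7 at the transition state of the bromo member, -0.19 e, is more positive than that at the transition state of the fluoro member, -0.23 e. On the other new bond, C2-C6 at the transition state of the bromo member, 2.31 Å, is longer than that bond at the transition state of the fluoro member, 2.26 Å. As for position along the path, the transition state is early in both members. The far end of the step comes next: the reaction energy in electronic energy between the separate, relaxed molecules of the two sides at ωB97M-V/def2-TZVP//B3LYP-D3(BJ)/def2-SVP in the gas phase for the fluoro member, -34.8 kcal/mol, is higher than that for the bromo member, -37.2 kcal/mol. For the functional behind the geometries, the barrier in electronic energy above the separated molecules at B3LYP-D3(BJ)/def2-SVP in the gas phase for the bromo member, 12.1 kcal/mol, is lower than that for the fluoro member, 14.8 kcal/mol.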